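The groups on and next to the reacting atoms can be read off the reaction as drawn: `C/[N:8]=[N+:7](\C)[N-:3]C(=O)C(F)(F)F.CS[C:9]#[CH:5]>>CS[C:9]1=[CH:5][N:3](C(=O)C(F)(F)F)[N:7](C)[N:8]1C`. As drawn, from left to right, this step is a 1,3-dipolar cycloaddition of an azimine to an alkyne. The azimine is an open chain of three nitrogen atoms, N8, N7 and N3. Its end atom N8 bears a methyl group and is joined to the middle atom N7 by a double bond. N7 bears a second methyl group and the formal positive charge, and a single bond links it to the other end atom, N3. That atom holds the formal negative charge and carries a trifluoroacetyl group, a carbonyl carbon whose further substituent is a trifluoromethyl group. The alkyne is a two-carbon unit joined by the triple bond C9-C5: C9 bears a methylsulfanyl group through its sulfur atom, and C5 bears a hydrogen atom. The two reactants combine into one product molecule with no formal charges. Its ring holds five atoms, three nitrogens and two carbons, in the sequence C9, C5, N3, N7, N8. Two bonds are new: N8-C9 joins the methyl-bearing end of the azimine to the sulfur-bearing alkyne carbon, and N3-C5 joins the acyl-bearing end to the hydrogen-bearing carbon. No pair of atoms bonded in the reactants is parted in the product. C9-C5 is a double bond in the product, and N8-N7 is a single bond there. Each reaction energy is taken between the separate, relaxed molecules of the two sides; electronic energies in the gas phase are used throughout; the two levels differ in how the energy is computed, not in the structures: the geometries are those of B3LYP-D3(BJ)/def2-SVP. At M06-2X/def2-TZVP this step's reaction energy is -58.9 kcal/mol; at ωB97M-V/def2-TZVP it is -61.3 kcal/mol; that is a shift of -2.4 kcal/mol. Among the 413 steps counted for this class, shifts run from -3.7 kcal/mol to -1.8 kcal/mol in eight cases of ten, with a median of -2.8 kcal/mol; this step, one of those counted, lies inside that span. Given a further step of the class, the class's rule gives that step's reaction energy at ωB97M-V/def2-TZVP as the one at M06-2X/def2-TZVP less 2.8 kcal/mol, with a margin of 1.0 kcal/mol (how far that span reaches from its median); what the margin covers is the shift's spread among the counted steps, not the error of either level. For this step the rule yields -58.9 kcal/mol less 2.8 kcal/mol, that is -61.7 kcal/mol; the value computed at ωB97M-V/def2-TZVP is -61.3 kcal/mol, a gap of 0.4 kcal/mol, inside the margin.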